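Let us begin with what the forecaster could see, and what stayed hidden. It saw the two drawn molecules, the product, the list of bonds that change, and the method to be used. It saw no energy, no length and no bond order. You have the same drawings: `C[CH:3]=[CH2:7].C=N[CH:4](C)[CH:9]=[C:8]=C>>C=N/[C:4](C)=[CH:9]\[C:8](=C)[CH:3](C)[CH3:7]`. To fix the names, partner A is `C=[C:8]=[CH:9][CH:4](C)N=C`, which bears C4, H4, C8 and C9, and partner B is `[CH2:7]=[CH:3]C`, which bears C3 and C7.

What do the drawings say by themselves? H4 leaves C4, so C4-H4 breaks. It goes over to the terminal carbon of the alkene, so C7-H4 forms. C3-C8 forms as the new carbon-carbon bond. In the product C4-C9 rises to a double bond, C8-C9 drops to a single bond, and C3-C7 drops to a single bond. The reacting atoms are C3, C7, H4, C4, C9 and C8, so the transition state closes a ring of six atoms.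

How did the reasoning go from there? The forecaster reasoned that an alkene carrying only a methyl group would give a high barrier. It reasoned that attack at the middle carbon of the allene should make the step easier. The forecaster argued that the new double bond next to the imine group should help as well, so it expected a barrier below that of a plain hydrocarbon case. For the geometry, the forecaster pictured H4 roughly midway between C4 and C7. It thought the breaking would be a little more advanced than the forming because it assumed that carbon-carbon bond formation runs in front. The forecaster judged the step to be moderately exothermic, so it expected a central transition state.

Now to the calculation, starting with the geometry. The saddle point shows lengths of 1.48 Å for C7-H4 and 2.17 Å for C3-C8 and 1.30 Å for C4-H4 at the transition state. For reference, the path starts with C4-H4 measuring 1.11 Å at the reactant end of the path. How far have the bonds come? A word on definitions: charges are IAO charges and bond orders are Wiberg bond orders in the IAO basis, at B3LYP-D3(BJ)/def2-SVP. The calculation gives this measure: on average the three forming and breaking bonds stand at 40% of their change in bond order at the transition state. On the two forming bonds, C7-H4 and C3-C8 are about equally far along at the transition state.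

What does it cost? The convention comes next: energies are given in electronic energy at ωB97M-V/def2-TZVP//B3LYP-D3(BJ)/def2-SVP in the gas phase, unless something else is named, and a barrier is counted from the complex of the two partners. The calculation gives a 38.7 kcal/mol barrier in electronic energy above the complex of the two partners at ωB97M-V/def2-TZVP//B3LYP-D3(BJ)/def2-SVP in the gas phase. The far end of the path lies at a reaction energy of -38.1 kcal/mol in electronic energy between the minima at the two ends of the path at ωB97M-V/def2-TZVP//B3LYP-D3(BJ)/def2-SVP in the gas phase.

Now the verdicts, item by item. On the barrier: the blind forecast of 29.0 kcal/mol for the barrier in electronic energy above the complex of the two partners at ωB97M-V/def2-TZVP//B3LYP-D3(BJ)/def2-SVP in the gas phase came out 9.7 kcal/mol too low. On C7-H4: the blind forecast of 1.42 Å for C7-H4 at the transition state came out 0.06 Å too short, which counts as a hit. On C4-H4: the forecast of 1.38 Å for C4-H4 came out 0.08 Å too long, which counts as a hit. On the place of the saddle point along the path: the blind forecast that the transition state would be central does not hold: the saddle point is early.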